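The step as drawn, note to self: `COC(=O)[C@@:9]12[C@@H]([Se]C)C[C@@H:3]([CH:2]=[CH:6]1)[O:5][C:4]2=O>>COC(=O)[C:9]1=[CH:6][CH:2]=[CH:3]C[C@@H]1[Se]C.O=[C:4]=[O:5]`. Start on the left side. C9 carries the methyl ester group and has, as its neighbour, a ring carbon with a methylseleno group. C9 also holds the lactone carbonyl carbon C4 and the alkene carbon C6. C3 carries one hydrogen and holds the lactone oxygen O5, the alkene carbon C2 and a methylene carbon. So C9 and C3 are linked by three bridges of two atoms each: C4 with O5, C6 with C2, and the selenium-bearing carbon with the methylene carbon. The right side shows carbon dioxide and a six-membered ring that keeps the ester group and the methylseleno group.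

The step drawn here, read from left to right, is a retro-Diels-Alder loss of carbon dioxide from the bicyclic adduct of a 2-pyrone and an alkene.

Two bonds break, C9-C4 and C3-O5. C9-C6 rises to a double bond, C2-C3 rises to a double bond, and O5-C4 rises to a double bond. C6-C2 drops to a single bond. The optimised saddle point is s-trans: the non-reacting carbonyl group on C9 has its oxygen on the side of its bond to C9 away from the forming double bond C9-C6.

How high is this saddle point? From which starting point is its height counted? How far does the number move with the level of theory, and how far with the medium?

For the numbers: what follows is electronic energy at ωB97M-V/def2-TZVP on geometries from B3LYP-D3(BJ)/def2-SVP in the gas phase wherever nothing else is named, with each barrier counted from the reactant at its lowest located minimum. On that footing the calculation has a barrier in electronic energy above the reactant at its lowest located minimum at ωB97M-V/def2-TZVP//B3LYP-D3(BJ)/def2-SVP in the gas phase that comes to 35.6 kcal/mol.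

The reactant is one molecule, and the minimum at the reactant end of the path makes a starting point of its own. Counted from there, the path carries a barrier in electronic energy above the minimum at the reactant end of the path at ωB97M-V/def2-TZVP//B3LYP-D3(BJ)/def2-SVP in the gas phase that comes to 35.6 kcal/mol.

Now the same geometries at other levels. The barrier in electronic energy above the reactant at its lowest located minimum in the gas phase, always with the saddle point and the minima on both sides as optimised at B3LYP-D3(BJ)/def2-SVP, comes to 28.3 kcal/mol at B3LYP-D3(BJ)/def2-SVP, 27.9 kcal/mol at B3LYP-D3(BJ)/6-31G(d), 35.9 kcal/mol at M06-2X/def2-TZVP, 33.5 kcal/mol at PBE0-D3(BJ)/def2-SVP and 35.6 kcal/mol at ωB97M-V/def2-TZVP.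

Each of these can be set against the level of the geometries. Going from B3LYP-D3(BJ)/def2-SVP to B3LYP-D3(BJ)/6-31G(d)//B3LYP-D3(BJ)/def2-SVP, in electronic energy in the gas phase, moves the barrier, counted from the reactant at its lowest located minimum, by 0.4 kcal/mol, which counts as about the same. Next in line, going from B3LYP-D3(BJ)/def2-SVP to PBE0-D3(BJ)/def2-SVP//B3LYP-D3(BJ)/def2-SVP, in electronic energy in the gas phase, raises the barrier, counted from the reactant at its lowest located minimum, by 5.2 kcal/mol. For the third comparison, going from B3LYP-D3(BJ)/def2-SVP to M06-2X/def2-TZVP//B3LYP-D3(BJ)/def2-SVP, in electronic energy in the gas phase, raises the barrier, counted from the reactant at its lowest located minimum, by 7.6 kcal/mol.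

Last comes the medium, with two continuum models for each of two solvents. Going from the gas phase to a conductor-like polarizable continuum model of acetonitrile at B3LYP-D3(BJ)/def2-SVP, in electronic energy, lowers the barrier, counted from the reactant at its lowest located minimum, by 1.4 kcal/mol. With the second model of that solvent, going from the gas phase to the SMD (solvation model based on density) continuum model of acetonitrile at B3LYP-D3(BJ)/def2-SVP, in electronic energy, lowers the barrier, counted from the reactant at its lowest located minimum, by 1.1 kcal/mol. Turning to the other solvent, going from the gas phase to a conductor-like polarizable continuum model of toluene at B3LYP-D3(BJ)/def2-SVP, in electronic energy, moves the barrier, counted from the reactant at its lowest located minimum, by 0.7 kcal/mol, which counts as about the same. In its second model, going from the gas phase to the SMD (solvation model based on density) continuum model of toluene at B3LYP-D3(BJ)/def2-SVP, in electronic energy, moves the barrier, counted from the reactant at its lowest located minimum, by 0.4 kcal/mol, which counts as about the same.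

Where does the step lead? The step ends at a reaction energy in electronic energy between the minima at the two ends of the path at ωB97M-V/def2-TZVP//B3LYP-D3(BJ)/def2-SVP in the gas phase that comes to -11.4 kcal/mol. The path also shows a reaction energy in electronic energy between the minima at the two ends of the path at B3LYP-D3(BJ)/def2-SVP in the gas phase that comes to -16.9 kcal/mol.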